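Reading the groups off the drawing, `C[CH:9]=[N+:1]=[N-:3].C/[CH:8]=[CH:4]\C=O>>C[C@H:9]1[N:1]=[N:3][C@@H:4](C=O)[C@H:8]1C`: C9 carries a methyl group and one hydrogen, C8 a methyl group and one hydrogen, and C4 an aldehyde group and one hydrogen. One molecule is diazoethane, a diazo compound: C9 is joined to the middle nitrogen N1, which bears the formal positive charge, and the terminal nitrogen N3 bears the formal negative charge. The other molecule is the cis form of crotonaldehyde, with its methyl and aldehyde groups on the same side of the double bond C8-C4. Two bonds form: C9-C8 joins the diazo carbon to the methyl-bearing alkene carbon, and N3-C4 joins the terminal nitrogen to the aldehyde-bearing carbon. C8-C4 drops to a single bond, and C9-N1 drops to a single bond. What is new in the product is a neutral ring of five atoms, C9, N1, N3, C4 and C8, with a double bond between its two nitrogens.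

A card (the numbers of one class's reactions, counted together) of this reaction's class rests on 39 reactions that we have computed ourselves; each is, as drawn, a 1,3-dipolar cycloaddition of a diazo compound to an alkene; they all pair a diazo compound with an (E)-1,2-disubstituted alkene, a (Z)-1,2-disubstituted or trisubstituted alkene, a cyclopropene, or a doubly activated cyclic alkene; in all they have 9 to 12 non-hydrogen atoms. Electronic energies throughout, at ωB97M-V/def2-TZVP//B3LYP-D3(BJ)/def2-SVP in the gas phase; barriers are measured from the separated molecules. The barriers on the card centre on a median of 10.6 kcal/mol and, for eight of ten, stay between 6.7 kcal/mol and 15.2 kcal/mol. The card's test on itself: each member is left out in turn and given the median of the others; the mean absolute error is 2.9 kcal/mol, and 38% of the estimates lie within two kcal/mol. For this reaction the estimate, the median of the other members, is 10.9 kcal/mol. This reaction's barrier from the calculation itself is 9.1 kcal/mol. Held against the range that eight in ten of the card's barriers fill, this barrier lies inside it. The estimate stands 1.8 kcal/mol too high, which is smaller than the 2.9 kcal/mol that the card errs by on the mean. At the saddle point, the card has C9-C8 between 2.13 Å and 2.32 Å in eight of ten reactions and estimates 2.23 Å; calculated: 2.16 Å; the card has N3-C4 between 2.16 Å and 2.43 Å in eight of ten reactions and estimates 2.30 Å; calculated: 2.49 Å.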